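Student: when somebody quotes "the barrier" of this cycloaddition, which number do they mean?

Tutor: Let us start with the drawn structures. The diene `[CH2:3]=[CH:2]/[CH:6]=[CH:7]/SC` carries a methylthio group on its terminal carbon C7, while C3 at the other end is an unsubstituted methylene. The partner `C=CC(=O)[CH:9]=[CH2:5]` is a ketone with a vinyl group on each side; only the vinyl group made of C9 and C5 reacts, and C9 is the carbon bonded to the carbonyl. C3-C9 forms and C7-C5 forms. C2-C6 rises to a double bond. C3-C2 drops to a single bond, C6-C7 drops to a single bond, and C9-C5 drops to a single bond. The product `C=CC(=O)[C@H:9]1[CH2:3][CH:2]=[CH:6][C@@H:7](SC)[CH2:5]1` is a cyclohexene with the acyl group on C9 and the methylthio group on C7.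

The forecaster reasoned that the sulfur lone pair makes the diene a donor and that the carbonyl makes the other partner an acceptor, so the pair should react faster than the unsubstituted case. It reasoned that this way of joining the ends is the less well matched one, so the barrier should lie somewhat above that of the other orientation. The forecaster expected a strongly exothermic step, since two pi bonds turn into two sigma bonds. It thought that the conjugation given up would temper this slightly.

Now a convention is needed: barriers are counted from the separated molecules; unless something else is named they are given in electronic energy, in the gas phase, at ωB97M-V/def2-TZVP//B3LYP-D3(BJ)/def2-SVP. For the saddle point the calculation gives a barrier in electronic energy above the separated molecules at ωB97M-V/def2-TZVP//B3LYP-D3(BJ)/def2-SVP in the gas phase that comes to 14.8 kcal/mol. On the height of the climb, the blind forecast of 17.0 kcal/mol for the barrier in electronic energy above the separated molecules at ωB97M-V/def2-TZVP//B3LYP-D3(BJ)/def2-SVP in the gas phase lies 2.2 kcal/mol over the calculated value. The blind forecast of -37.0 kcal/mol for the reaction energy in electronic energy between the separate, relaxed molecules of the two sides at ωB97M-V/def2-TZVP//B3LYP-D3(BJ)/def2-SVP in the gas phase lies 8.9 kcal/mol over the calculated value.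

That was the bare electronic energy. Zero-point energy is the vibrational energy that a molecule keeps even in its lowest vibrational state. With this term counted, going from electronic energy to electronic energy with zero-point energy at B3LYP-D3(BJ)/def2-SVP in the gas phase raises the barrier, counted from the separated molecules, by 2.3 kcal/mol. For the enthalpy one finds a barrier in enthalpy above the separated molecules at ωB97M-V/def2-TZVP//B3LYP-D3(BJ)/def2-SVP in the gas phase that comes to 15.9 kcal/mol. The free energy is another number again, a barrier in free energy (harmonic, 1 atm) above the separated molecules at ωB97M-V/def2-TZVP//B3LYP-D3(BJ)/def2-SVP in the gas phase that comes to 31.0 kcal/mol. Treating the low modes differently leaves a barrier in free energy (low modes after Grimme, 1 atm) above the separated molecules at ωB97M-V/def2-TZVP//B3LYP-D3(BJ)/def2-SVP in the gas phase that comes to 31.3 kcal/mol. With the other standard state the same saddle point has a barrier in free energy (harmonic, 1 M) above the separated molecules at ωB97M-V/def2-TZVP//B3LYP-D3(BJ)/def2-SVP in the gas phase that comes to 29.1 kcal/mol.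

Last, the level of theory can be varied: on the geometries optimised at B3LYP-D3(BJ)/def2-SVP, the saddle point's and those of the minima on both sides, the barrier in electronic energy above the separated molecules in the gas phase comes to 8.5 kcal/mol at B3LYP-D3(BJ)/def2-SVP, 9.5 kcal/mol at PBE0-D3(BJ)/def2-TZVP, 12.9 kcal/mol at ωB97X-D/def2-SVP, 16.5 kcal/mol at ωB97X-D/def2-TZVP and 14.8 kcal/mol at ωB97M-V/def2-TZVP.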